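The bonds to make and break, in `CC(C)(C)/[N:2]=[C:8](\C)[N:3](C)[C:9](C)=O>>CC(C)(C)[N:2]([C:9](C)=O)/[C:8](C)=[N:3]/C`: C9-N2 forms and C9-N3 breaks. As drawn, from left to right, this step is a 1,3-shift of an acyl group between the two nitrogens of an amidine.

Note to self: get the reactant straight, reading the drawing from the left. N2 carries a tert-butyl group, a carbon with three methyl groups on it, and has a double bond to C8. C8 is the central carbon of the amidine: besides its two nitrogens it bears one methyl group. N3 is the other nitrogen and has three single bonds: to C8, to a methyl group and to C9. C9 is the carbonyl carbon of an acetyl group, so it bears a doubly bonded oxygen and a methyl group. N2 has two neighbours in the reactant and N3 has three. Neither molecule holds a ring, so this is all open chain: N2, C8 and N3 make up the amidine unit, and C9 is the atom that changes partner.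

Now the changes. C9-N2 forms and C9-N3 breaks, so the acetyl group moves from N3 to N2. C8-N2 drops to a single bond, and N3-C8 rises to a double bond. The two sides are isomers. In the product `C/[N:3]=[C:8](\C)[N:2]([C:9](C)=O)C(C)(C)C`, N2 bears the tert-butyl group, the acetyl group and a single bond to C8, while N3 bears its methyl group and the new double bond to C8.

Barriers from the reactant at its lowest located minimum, in electronic energy, in the gas phase, on geometries optimised at B3LYP-D3(BJ)/def2-SVP. From B3LYP/def2-SVP to B3LYP-D3(BJ)/def2-SVP this step's barrier goes from 27.2 kcal/mol to 26.4 kcal/mol: by -0.8 kcal/mol. In its class, 51 steps computed alike, the same change comes to 0.0 kcal/mol in the median and to between -0.8 kcal/mol and +0.8 kcal/mol in eight of ten: this step lies at the lower edge of that span. Between B3LYP/def2-SVP and B3LYP-D3(BJ)/def2-SVP the class's median move is small, 0.0 kcal/mol: on a next step of this class computed alike it is the allowance that counts: 0.8 kcal/mol around the barrier at B3LYP/def2-SVP with the median added, as in eight of ten or more of these steps. For this step too the sum came within the allowance: 27.2 kcal/mol, 0.8 kcal/mol from its barrier at B3LYP-D3(BJ)/def2-SVP; without the median added the miss is 0.8 kcal/mol; this step is one of the 51 steps counted.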